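In `CC/[N:8]=[C:7](\c1cccnc1)[N:3](C)[C:2](C)=O>>CC[N:8](/[C:7](c1cccnc1)=[N:3]/C)[C:2](C)=O` the bond to make is C2-N8 and the bond to break is C2-N3. As drawn, from left to right, this step is a 1,3-shift of an acyl group between the two nitrogens of an amidine.

Start with the left-hand molecule, `CC/[N:8]=[C:7](\c1cccnc1)[N:3](C)[C:2](C)=O`. Its centre is one carbon, C7, bonded to two nitrogens: to N8 by a double bond and to N3 by a single bond. C7 also bears a pyridine ring, joined through a ring carbon that is separated from the ring nitrogen by one other ring carbon. N8 carries an ethyl group. N3 is bonded to C7, a methyl group and the acetyl group, whose carbonyl carbon is C2. Besides N3, C2 holds a methyl group and a doubly bonded oxygen. As drawn, the ethyl group on N8 stands on the same side of the double bond as the pyridine ring, across from N3. No atom in the molecule carries a formal charge.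

C2 is the one atom that changes its nitrogen partner: C2-N3 breaks and C2-N8 forms. In the same step, N3-C7 rises to a double bond and C7-N8 drops to a single bond. The carbonyl oxygen stays on C2, and the ethyl group, the methyl group on N3 and the pyridine ring all stay where they were. Both sides contain the same atoms, so the two molecules are isomers.

In the product, `CC[N:8]([C:2](C)=O)/[C:7](=[N:3]/C)c1cccnc1`, N8 bears the ethyl group, the acetyl group and C7, all on single bonds, and N3 bears its methyl group and a double bond to C7. That methyl group stands on the same side of the new double bond as the pyridine ring, across from N8.

B3LYP-D3(BJ)/def2-SVP for energies, geometries and harmonic frequencies alike, an ideal gas at 298.15 K and 1 atm; in this class one molecule passes through the saddle point, and barriers count from the reactant at its lowest located minimum. Added here are the changes in zero-point energy and thermal enthalpy and the entropy term, which is minus the temperature times the change in entropy. A correction of -0.6 kcal/mol leads from 30.2 kcal/mol in electronic energy to 29.6 kcal/mol in free energy. In the 59 reactions counted for this class the median correction is -1.3 kcal/mol, four in five from -2.1 kcal/mol to -0.5 kcal/mol; here it lies inside that range. Taking 1.3 kcal/mol off the electronic barrier of each of these reactions gave the one in free energy to within 0.8 kcal/mol in at least four cases in five: the margin to keep. What the median correction gives here, 28.9 kcal/mol, misses the computed 29.6 kcal/mol by 0.7 kcal/mol: inside the margin.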